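`C[C:4]1=[C:6](F)[CH2:7][S:3](=O)(=O)[CH2:8]1>>C[C:4]([C:6](F)=[CH2:7])=[CH2:8].O=[S:3]=O`

`C[Si](C)(C)O[C:6]1=[C:4](C)[CH2:8][S:3](=O)(=O)[CH2:7]1>>C[Si](C)(C)O[C:6]([C:4](C)=[CH2:8])=[CH2:7].O=[S:3]=O`

The pair shown is made of two reactions of a single class: from left to right as drawn, a cheletropic loss of sulfur dioxide from a 3-sulfolene to a diene each time.

The single change between the two structures is the group on C6: a fluorine atom in the fluoro member, and in the trimethylsiloxy member a trimethylsiloxy group, bonded to that carbon through its oxygen. On the left-hand side of each reaction stands one molecule, a five-membered ring whose sulfur carries two oxygens. On the right-hand side stand two molecules, an open-chain diene and sulfur dioxide. The bonds that change are the same in both members. C7-S3 and C8-S3 break, so S3 and its two oxygens stand apart from the carbon chain on the right-hand side. C7-C6 rises to a double bond and C4-C8 rises to a double bond, while C6-C4 drops to a single bond. The changed group sits on C6 on both sides of each reaction, directly on an atom whose bonds change. Counted from the group's carbon, C7 is the neighbour that holds S3 on the left-hand side; C8 lies further off, beyond C4.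

The structures of reactants and products were optimised once, in the gas phase, and both media use them; a difference of 1.0 kcal/mol or less is too close to call; above that, the lower reaction energy is the more negative or less positive one; neither the kind of energy nor the level changes: each number is an electronic reaction energy at B3LYP-D3(BJ)/def2-SVP; both reaction energies are defined alike: the difference between the separate, relaxed molecules of the two sides, with the left-hand side subtracted.

In the gas phase the reaction energy of the fluoro member is 5.1 kcal/mol and that of the trimethylsiloxy member 9.9 kcal/mol; the two differ by 4.8 kcal/mol, with the fluoro member the lower.

In a conductor-like polarizable continuum model of acetonitrile the fluoro member shows a reaction energy of 8.2 kcal/mol, the trimethylsiloxy member one of 13.0 kcal/mol; the two differ by 4.8 kcal/mol, with the fluoro member the lower.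

On paper, the trimethylsiloxy member's reaction forwards and the fluoro member's backwards add up to an exchange, whose energy is the trimethylsiloxy member's reaction energy less the fluoro member's.

Between the gas phase and the conductor-like model of acetonitrile the shifts in reaction energy are +3.1 kcal/mol for the fluoro member, +3.1 kcal/mol for the trimethylsiloxy member; the difference is +4.8 kcal/mol both times: unchanged to the tenth.

Within the class (365 counted pairs from 285 reactions), by size, reaction energies shift by 3.2 kcal/mol in the median and differences change by 0.5 kcal/mol; eight in ten differences change by no more than 0.9 kcal/mol; for the 269 pairs that can be ranked in the gas phase, the ranking in the conductor-like model of acetonitrile is the same in 258, reversed in none and too close to call in 11; this pair was itself counted.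

On a further pair from this class, no correction is applied: the difference in the gas phase is taken over in the conductor-like model of acetonitrile, and eight times out of ten that misses by 0.9 kcal/mol or less; in 258 of the 269 ranked pairs the lower member stays the same; single reaction energies are shifted at least twice as much, 3.2 kcal/mol against 0.5 kcal/mol in the median; the 0.9 kcal/mol reflects how the differences scatter, not how accurate the continuum model is.

In this pair the difference is the same to the tenth at both settings, within the rule's 0.9 kcal/mol; the ranking is the same both times: the fluoro member lies lower in the gas phase and in the conductor-like model of acetonitrile.

How often such an estimate holds was counted on some computed cases of the class; for further cases it may hold less often.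

On the same geometries the more reliable ωB97M-V/def2-TZVP gives gas-phase reaction energies of +15.1 kcal/mol for the fluoro member and +18.0 kcal/mol for the trimethylsiloxy member.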